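`FC(F)(F)/[CH:5]=[CH:4]/[CH:9]=[CH2:6].CO/[CH:7]=[CH:8]/C=O`

What does swapping one group on C5 do to this ring closure, and which of the two new bonds shows it?

Start from the trifluoromethyl reaction as drawn: `FC(F)(F)/[CH:5]=[CH:4]/[CH:9]=[CH2:6].CO/[CH:7]=[CH:8]/C=O>>CO[C@@H:7]1[C@@H:5](C(F)(F)F)[CH:4]=[CH:9][CH2:6][C@H:8]1C=O`. The nitro member starts from the diene `[CH2:6]=[CH:9]/[CH:4]=[CH:5]/[N+](=O)[O-]` and the same dienophile `CO/[CH:7]=[CH:8]/C=O`, with the nitro group standing where the trifluoromethyl group stood. Reading the labels, the diene runs C6, C9, C4, C5, and the dienophile is C7 and C8, with the methoxy group on C7 and the formyl group on C8. Two bonds form, C6-C8 and C5-C7, and a ring of six atoms closes. In the product, C9-C4 is the double bond, while C6-C9, C4-C5 and C8-C7 are drawn single. The varied group sits directly on C5, an atom that takes on a new bond. C6, at the other end of the diene, carries only hydrogens.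

So the open questions for my notes: how high is each barrier? How far has C5-C7 come in each member? What about C6-C8, at the other end of the diene? Where do the charges on the reacting carbons sit?

Convention for these notes: unless something else is named, barriers are counted from the separated molecules and given in electronic energy, in the gas phase, at ωB97M-V/def2-TZVP//B3LYP-D3(BJ)/def2-SVP. Each member's transition state is the endo one; the exo paths are not compared here. In the calculation, from the nitro member to the trifluoromethyl member the barrier in electronic energy above the separated molecules at ωB97M-V/def2-TZVP//B3LYP-D3(BJ)/def2-SVP in the gas phase goes up by 4.3 kcal/mol, from 21.7 kcal/mol to 26.0 kcal/mol.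

Now to each member's transition state. For everything on bonds and charges, the bond orders are of Wiberg's kind, in the IAO basis and the charges are IAO charges, at B3LYP-D3(BJ)/def2-SVP. As a starting fact, the transition state is early in both members.

The bond on the carbon that carries the varied group is the one to ask about next. Computed for the two transition states, the share of its change in bond order that C5-C7 has made at the transition state of the nitro member, 31%, is smaller than that at the transition state of the trifluoromethyl member, 43%. Then the other new bond, joining the unsubstituted end of the diene to the carbon with the formyl group. Here, the share of its change in bond order that C6-C8 has made at the transition state of the trifluoromethyl member, 37%, is smaller than that at the transition state of the nitro member, 45%.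

Charges next, beginning at the varied position. On this carbon, the charge on C5 at the transition state of the nitro member, -0.15 e, is more positive than that at the transition state of the trifluoromethyl member, -0.20 e. At the other end of the diene, the charge on C6 at the transition state of the nitro member, -0.21 e, and that at the transition state of the trifluoromethyl member, -0.23 e, are about the same. Over on the dienophile, the charge on C8 at the transition state of the nitro member, -0.21 e, is more positive than that at the transition state of the trifluoromethyl member, -0.24 e. Its methoxy-bearing carbon, C7, carries a charge of 0.12 e on C7 at the transition state of the nitro member, beside a charge of 0.10 e on C7 at the transition state of the trifluoromethyl member.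

Where does the step end? The reaction energy in electronic energy between the separate, relaxed molecules of the two sides at ωB97M-V/def2-TZVP//B3LYP-D3(BJ)/def2-SVP in the gas phase for the nitro member, -37.5 kcal/mol, and that for the trifluoromethyl member, -37.4 kcal/mol, are about the same.

A second pair of barriers, from the method behind the geometries: the barrier in electronic energy above the separated molecules at B3LYP-D3(BJ)/def2-SVP in the gas phase for the nitro member, 13.5 kcal/mol, is lower than that for the trifluoromethyl member, 18.5 kcal/mol.

Does the progress of C5-C7 at the transition state go along with the barrier here?

In this pair the lower barrier in electronic energy above the separated molecules at ωB97M-V/def2-TZVP//B3LYP-D3(BJ)/def2-SVP in the gas phase goes with the smaller share of its change in bond order that C5-C7 has made at the transition state.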